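The groups are the place to start in this drawing: `COC[C:9]#[N+:2][CH-:3][C:5](C)=[CH2:6]>>COC[C:9]1=[N:2][CH:3]=[C:5](C)[CH2:6]1`. The step drawn here, read from left to right, is a 1,5-electrocyclisation of a C-vinyl nitrile ylide.

C9 carries a methoxymethyl group. C6 is a methylene end, and its neighbour C5 carries a methyl group. C3 has one hydrogen and the formal negative charge, and N2 has the formal positive charge. The molecule on the left is an open chain, with a carbon-nitrogen triple bond at one end of the charged stretch and a carbon-carbon double bond at the other. The molecule on the right is a five-membered ring with one nitrogen in it. The one new bond is C9-C6, which forms between the carbon of the triple bond and the methylene end and closes the ring. No bond is drawn as breaking outright. C5-C6 drops to a single bond. C3-C5 rises to a double bond. The triple bond on the left is a double bond on the right, and the formal charges are gone from C3 and N2.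

For both reaction energies the reactant side's energy is taken off the product side's: a difference between the reactant and the product, each at its lowest located minimum; in this class one molecule becomes another; energies, geometries and harmonic frequencies alike come from B3LYP-D3(BJ)/def2-SVP, gas phase; each species counts as an ideal gas at 1 atm, 298.15 K. For this step the calculation gives a reaction energy of -40.4 kcal/mol in electronic energy and of -37.3 kcal/mol in free energy: its correction is +3.1 kcal/mol. +1.8 kcal/mol is the entropy term by itself: with the count of molecules unchanged, translation carries over and rotation nearly so; the remaining +1.3 kcal/mol of the correction comes from zero-point energy and thermal enthalpy. Taking every class together, over 14,077 computed steps in which one molecule becomes another, none larger than 26 non-hydrogen atoms, the corrections centre on a median of 0.0 kcal/mol, with four in five between -1.7 kcal/mol and +2.8 kcal/mol; so a step of no known class is estimated by its electronic reaction energy unchanged, with 2.8 kcal/mol as the margin. Narrowed to this class (99 counted steps) the median correction is +3.4 kcal/mol and four in five fall between +2.6 kcal/mol and +4.0 kcal/mol; this step lies inside that range. With the class known, add 3.4 kcal/mol to a further step's electronic reaction energy to get the one in free energy, with a margin of 0.8 kcal/mol, that range's farthest reach from its median; it is the correction's spread that the margin measures: how accurate the reaction energy is at this level is another matter. This step by the coarser rule: -40.4 kcal/mol unchanged, against -37.3 kcal/mol from the calculation, a gap of 3.1 kcal/mol, outside that rule's margin of 2.8 kcal/mol. The class's rule, worked likewise: -40.4 kcal/mol plus 3.4 kcal/mol gives -37.0 kcal/mol, 0.3 kcal/mol from the computed -37.3 kcal/mol, inside the class's margin of 0.8 kcal/mol; on this step the class's rule is the closer of the two. B3LYP-D3(BJ)/def2-SVP puts this step's electronic reaction energy too high: on the same geometries ωB97M-V/def2-TZVP gives -48.6 kcal/mol.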